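The forecaster could see the two drawn structures, the list of bonds that change, and the method to be used; it could see no energy, no distance and no geometry of the saddle point. The reactant is `[H]/N=[C:3](/C)[O:4][CH:5]1C[NH:8]1`, the product `[H]/N=[C:3](/C)[NH:8]C[CH:5]=[O:4]`. In the reactant, O4 ties the imidate carbon C3 to C5, and C5 belongs to a three-membered ring that also holds N8. In the product, N8 is bonded to C3, the small ring is gone, and C5 carries O4 as an aldehyde. Between the two drawings N8-C3 forms, C3-O4 breaks and N8-C5 breaks, while C5-O4 rises to a double bond. The four reacting atoms N8, C5, O4 and C3 make up a four-membered ring at the saddle point.

The forecaster pictured a single reorganisation in which N8 would add to C3 while O4 would push its lone pair toward C5. It reasoned that N8 should have to reach C3 while still tied to C5, so that the angles at the changing bonds would be poor. It argued that this should cost energy. The forecaster reasoned that opening the small ring and trading an imidate for an amidine and a carbonyl group should make the product much the more stable side. It thought that the methyl group and the imino nitrogen on C3 would do little either to block the approach or to stabilise the reactant. The forecaster concluded that the barrier should be high yet still within reach. It expected a saddle point of intermediate geometry. It expected the new N8-C3 bond to be partly made and the N8-C5 ring bond to be stretched yet still present.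

Now the calculation, geometry first. The saddle point shows 1.83 Å for N8-C3 and 1.94 Å for C3-O4 and 1.52 Å for N8-C5 at the transition state. For the bookkeeping of the bonds, by bond order is meant the Wiberg bond order in the IAO basis, by charge the IAO charge, at B3LYP-D3(BJ)/def2-SVP on the data set's geometries. The calculation gives a bond order of 0.51 for N8-C3 at the transition state and a bond order of 0.82 for N8-C5. For the bond from the imidate carbon to oxygen it gives a bond order of 0.37 for C3-O4, and for the growing carbonyl a bond order of 1.18 for C5-O4. On how far each has come: N8-C3 has made 45% of its change in bond order, and N8-C5 has made 18% of its change in bond order. For the third bond, C3-O4 has made 62% of its change in bond order. Over the set, on average the three forming and breaking bonds stand at 42% of their change in bond order.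

The next question is how high the saddle point stands. For the energies, the level is B3LYP-D3/TZVP in the gas phase and the energies are given in electronic energy, unless something else is named; a barrier is counted from the reactant as the data set optimised it on its own. The energies are the RGD1 data set's own, at B3LYP-D3/TZVP; the set assigned the saddle point to this reaction with a trained classifier and reports no path followed from it at a DFT level; bond orders and charges are ours, at B3LYP-D3(BJ)/def2-SVP on the data set's geometries. The calculation gives a 47.2 kcal/mol barrier in electronic energy at B3LYP-D3/TZVP in the gas phase (above the reactant as the data set optimised it on its own). For the balance between the two sides it gives a reaction energy of -29.4 kcal/mol in electronic energy at B3LYP-D3/TZVP in the gas phase (between the molecules of the two sides, each as the data set optimised it on its own). The way back meets a reverse barrier of 76.6 kcal/mol in electronic energy at B3LYP-D3/TZVP in the gas phase (above the product as the data set optimised it on its own).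

That leaves the four guesses, one by one. On the height of the climb: the blind forecast of 38.0 kcal/mol for the barrier in electronic energy at B3LYP-D3/TZVP in the gas phase (above the reactant as the data set optimised it on its own) came out 9.2 kcal/mol too low. On the new bond to nitrogen: the blind forecast of 1.95 Å for N8-C3 at the transition state came out 0.12 Å too long, which counts as a hit. On the ring bond: the forecast of 1.85 Å for N8-C5 came out 0.33 Å too long. On the look of the saddle point: the blind forecast that the transition state would be central holds: this is a central transition state.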